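Both reactants, `[CH2:3]=[CH:2][CH2:4][N:1](C)[C:5](=[CH2:6])C(=O)C(F)(F)F` and `[CH2:3]=[CH:2][CH2:4][N:1](C)[C:5](=[CH2:6])C(OC)OC`, have the same core. N1 carries a methyl group, an allyl arm joined through C4, and C5, and C5 carries the methylene end C6. C6-C3 forms and N1-C4 breaks, while C5-N1 and C2-C4 rise to double bonds and C6-C5 and C2-C3 drop to single bonds. The reacting atoms form a ring of six atoms, a chair in both members. The one group that varies stands on C5: trifluoroacetyl in one member, dimethoxymethyl in the other. C5 keeps its bond partners, but both of its neighbours in that ring change theirs: N1 loses C4, and C6 gains C3.

Which member should have the higher barrier? The forecaster reasoned that the acetal carbon of the dimethoxymethyl member would stand by as a spectator. It reasoned that the trifluoroacetyl carbonyl would share electrons with the enamine and, mistakenly, with the lone pair of N1 (which is only cross-conjugated with the carbonyl and delocalises onto C6 instead), and that this should settle the reactant at a low minimum. The forecaster expected the chair transition state to give up that sharing, and it reasoned that C6 would be a weaker nucleophile. It concluded that the trifluoroacetyl member should have the higher barrier, and it guessed a size for the gap. What follows is electronic energy at ωB97M-V/def2-TZVP on geometries from B3LYP-D3(BJ)/def2-SVP in the gas phase wherever nothing else is named, with each barrier counted from the reactant at its lowest located minimum. The blind forecast that the dimethoxymethyl member would have the lower barrier does not hold: the barrier in electronic energy above the reactant at its lowest located minimum at ωB97M-V/def2-TZVP//B3LYP-D3(BJ)/def2-SVP in the gas phase for the dimethoxymethyl member, 39.5 kcal/mol, is higher than that for the trifluoroacetyl member, 34.0 kcal/mol. On the size of the gap, the blind forecast of 3.0 kcal/mol for the gap by which the dimethoxymethyl member would lie below the other, both barriers taken in electronic energy above the reactant at its lowest located minimum at ωB97M-V/def2-TZVP//B3LYP-D3(BJ)/def2-SVP in the gas phase, came out 8.5 kcal/mol too large.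

What does the change on C5 come to? Computed from one member to the other, the barrier in electronic energy above the reactant at its lowest located minimum at ωB97M-V/def2-TZVP//B3LYP-D3(BJ)/def2-SVP in the gas phase of the trifluoroacetyl member lies 5.5 kcal/mol below that of the dimethoxymethyl member.

How far have the bonds come at the saddle point? The charges are IAO charges and the bond orders are of Wiberg's kind, in the IAO basis, at B3LYP-D3(BJ)/def2-SVP. The two members are about the same in the mean share of their change in bond order that the two forming and breaking bonds have made and the charge on C3, all at the transition state, and the transition state is central in both members.

How evenly do the breaking bond and the forming bond move? At the transition state of the trifluoroacetyl member, N1-C4 is less advanced than C6-C3. Across the pair, the synchronicity at the transition state of the dimethoxymethyl member, 0.86, is larger than that at the transition state of the trifluoroacetyl member, 0.51.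

Where does each member end? In the calculation, the reaction energy in electronic energy between the separate, relaxed molecules of the two sides at ωB97M-V/def2-TZVP//B3LYP-D3(BJ)/def2-SVP in the gas phase for the dimethoxymethyl member, -7.4 kcal/mol, is higher than that for the trifluoroacetyl member, -9.1 kcal/mol.

What charge sits on the two neighbours of C5 in the reacting ring? Take N1, the atom that loses C4. The charge on N1 at the transition state of the dimethoxymethyl member, -0.26 e, is more negative than that at the transition state of the trifluoroacetyl member, -0.19 e. Then comes C6, the atom that gains C3. The charge on C6 at the transition state of the trifluoroacetyl member, -0.23 e, is more positive than that at the transition state of the dimethoxymethyl member, -0.29 e.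

Does the charge on C6 at the transition state go along with the barrier?

In this pair the lower barrier in electronic energy above the reactant at its lowest located minimum at ωB97M-V/def2-TZVP//B3LYP-D3(BJ)/def2-SVP in the gas phase goes with the less negative charge on C6 at the transition state.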